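In `c1n[cH:1][n:7][n:6][cH:9]1.CC(C)(c1ncco1)[C:4]#[CH:3]>>CC(C)(c1ncco1)[c:4]1[cH:9]cn[cH:1][cH:3]1.[N:6]#[N:7]`, the reacting ring carbons C1 and C9 of the triazine each carry a hydrogen, the alkyne carbon C3 carries a hydrogen, and the alkyne carbon C4 is bonded to a carbon bearing two methyl groups and an oxazole ring. As drawn, from left to right, this step is a Diels-Alder reaction of a triazine or pyridazine with an alkyne in which dinitrogen leaves in the same kinetic step. From the saddle point the path followed at this level leads down to the aromatic ring and dinitrogen and passes the bicyclic adduct's geometry without stopping at a minimum.

The left side holds two molecules. The triazine is a six-membered ring of three carbons and three nitrogens, and hydrogen is the one substituent on its carbons. N6 and N7 are neighbours in that ring, while the third nitrogen stands between C1 and the unlabelled ring carbon. C9 is bonded to N6 and to that unlabelled carbon. The alkyne is terminal, with C3 as its end carbon. Its oxazole ring is attached through the ring carbon that lies between the ring oxygen and the ring nitrogen. The right side also holds two molecules: a pyridine bearing the same substituent at C4, and dinitrogen. Two new carbon-carbon bonds are drawn, C9-C4 and C1-C3. Two bonds of the triazine are gone, C9-N6 and N7-C1. N6 and N7 make up the dinitrogen molecule, whose two atoms are joined by a triple bond. C4-C3, the triple bond of the alkyne, is a ring bond of the pyridine. In the new ring, C3 stands where N7 stood, next to C1, and C4 stands where N6 stood, next to C9. The ring nitrogen of the pyridine is the third nitrogen of the triazine, and C4 lies opposite it.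

Reaction energies are differences between the separate, relaxed molecules of the two sides; all energies are electronic energies in the gas phase; the two levels differ in how the energy is computed, not in the structures: the geometries are those of B3LYP-D3(BJ)/def2-SVP. At M06-2X/def2-TZVP this step's reaction energy is -100.9 kcal/mol; at ωB97M-V/def2-TZVP it is -102.4 kcal/mol; the shift is -1.5 kcal/mol. Among the 296 steps counted for this class, shifts run from -1.8 kcal/mol to -0.9 kcal/mol in eight cases of ten, with a median of -1.4 kcal/mol; this step, one of those counted, lies inside that span. With a further step of this class in hand, the estimate of the reaction energy at ωB97M-V/def2-TZVP is the value at M06-2X/def2-TZVP less 1.4 kcal/mol, give or take 0.5 kcal/mol, that span's farthest reach from its median; what the margin covers is the shift's spread among the counted steps, not the error of either level. Worked on this step, -100.9 kcal/mol less 1.4 kcal/mol makes -102.3 kcal/mol; the calculation at ωB97M-V/def2-TZVP has -102.4 kcal/mol; the two values lie 0.1 kcal/mol apart, inside the margin; without the median shift the two values lie 1.5 kcal/mol apart.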